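The forecaster thought at once of a shift of an alkenyl group across a three-atom frame. The structures support at least the bookkeeping. In the reactant `C=[C:4](O)[C:2](=C)/[C:7](N)=[N:8]/C` the carbon C4 carries a hydroxyl group and a terminal methylene group, and it is attached to C2. C2 is joined to C7, which bears an amino group, and C7 is joined to N8, which bears a methyl group. In the product `C=[C:4](O)[N:8](C)[C:7](N)=[C:2]=C` the same carbon C4, with both of its groups, stands on N8. The C4-N8 bond forms and the C4-C2 bond breaks, and both events concern the one migrating atom. With C2, C7, N8 and C4 as the reacting atoms, the ring at the transition state has four members.

From that geometry the forecaster reasoned toward the barrier. It reasoned that the migrating carbon would have to be partly bonded to both ends of the frame at once. Good overlap with both termini at the same time was thought to be out of reach, so the step should be costly. The forecaster argued that the groups on C4 could let it carry some positive character, and that this would take something off the cost.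

On the look of the transition state the forecaster reasoned from the product. It reasoned that the allene would lie above the conjugated starting material, and that the exchange of a carbon-carbon bond for a carbon-nitrogen bond would return only a part of the difference. An energy-consuming step through a cramped arrangement should then have a late transition state. The forecaster pictured the old bond as already stretched and the new one as close to formed.

The calculation can be taken up in the same sequence, beginning with the geometry of the saddle point. It is characterised by a single imaginary frequency of 305i cm-1. The migrating carbon starts with C4-C2 measuring 1.50 Å at the reactant end of the path, and the optimised saddle point has C4-C2 measuring 1.81 Å at the transition state. The forecast of 2.05 Å for C4-C2 is 0.24 Å longer than the calculated value. The other contact of the migrating carbon is the one to nitrogen, for which the computed structure shows C4-N8 measuring 1.55 Å; the path ends with C4-N8 measuring 1.41 Å at the product end of the path. For this distance, the blind forecast of 1.95 Å for C4-N8 at the transition state is 0.40 Å longer than the calculated value.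

Lengths alone say only part of how the two bonds share the change, and a further descriptor is needed; here the bond orders are of Wiberg's kind, in the IAO basis and the charges are IAO charges, at B3LYP-D3(BJ)/def2-SVP. The analysis finds C4-N8 with a bond order of 0.79 at the transition state and C4-C2 with a bond order of 0.62. Set against the two ends of the path, C4-N8 has covered 73% of the way to its product bond order, whereas C4-C2 has covered 39% of the way to its product bond order. The motion along the reaction coordinate at this point is distributed differently: C4-C2 makes up 93% of the stretching of the two forming and breaking bonds in the imaginary mode. The frame responds as well, with C7-C2 with a bond order of 1.16 at the transition state and C7-N8 with a bond order of 1.36. As to the course of the whole path, the path has a single stage, and along the path C4-C2 lags behind C4-N8. Averaged over the two bonds of the migrating carbon, the two forming and breaking bonds have made 56% of their change in bond order on average at the transition state. On the position of the saddle point along the path, the blind forecast that the transition state would be late does not hold: this is a central transition state.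

What remains is the energy, and a convention has to be fixed for it: the level is ωB97M-V/def2-TZVP//B3LYP-D3(BJ)/def2-SVP in the gas phase and the energies are given in electronic energy, unless something else is named; a barrier is counted from the minimum at the reactant end of the path. The two minima are separated by a reaction energy in electronic energy between the minima at the two ends of the path at ωB97M-V/def2-TZVP//B3LYP-D3(BJ)/def2-SVP in the gas phase that comes to 32.2 kcal/mol. The climb from `C=C(O)C(=C)/C(N)=N/C` to the four-membered saddle point is a barrier in electronic energy above the minimum at the reactant end of the path at ωB97M-V/def2-TZVP//B3LYP-D3(BJ)/def2-SVP in the gas phase that comes to 74.6 kcal/mol. The blind forecast of 47.0 kcal/mol for the barrier in electronic energy above the minimum at the reactant end of the path at ωB97M-V/def2-TZVP//B3LYP-D3(BJ)/def2-SVP in the gas phase lies 27.6 kcal/mol under the calculated value.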